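`C1CC1[N+:4](=[CH2:6])[O-:3].FC[C:1]#[CH:2]`

Notes to self, for when I come back to this step. On the nitrone, N4 carries a cyclopropyl ring, the methylene end C6 and the oxygen O3; N4 is drawn with a plus charge and O3 with a minus charge. On the alkyne, C1 carries the fluoromethyl group, and C2 is the terminal carbon with its one hydrogen. So the cyclopropyl ring stands next to the reacting atoms on the nitrogen, and the fluorine sits one carbon away from C1.

Here is the step as drawn: `C1CC1[N+:4](=[CH2:6])[O-:3].FC[C:1]#[CH:2]>>FC[C:1]1=[CH:2][CH2:6][N:4](C2CC2)[O:3]1`.

As drawn, from left to right, this step is a 1,3-dipolar cycloaddition of a nitrone to an alkyne.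

Reading the two sides against each other: two bonds form, C6-C2 and O3-C1. C6-N4 drops to a single bond, and C2-C1 is drawn triple on the left and double on the right. The product has a five-membered ring made of C1, C2, C6, N4 and O3, with the fluoromethyl group still on C1 and the cyclopropyl ring still on N4. At the saddle point, the reacting atoms form a ring of five atoms.

The saddle point and the minima on both sides were optimised at B3LYP-D3(BJ)/def2-SVP, and every other level in these notes is a single point on those geometries. What is open: how high is the barrier at that level, what does each other level give for this same saddle point, and what does each give for the reaction energy?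

Convention for these notes: unless the sentence names something else, read every energy as electronic energy at B3LYP-D3(BJ)/def2-SVP in the gas phase and every barrier as measured from the separated molecules.

The starting figure for the step is a barrier of 5.4 kcal/mol above the separated molecules, in electronic energy at B3LYP-D3(BJ)/def2-SVP in the gas phase. For the two ends of the path, the calculation has a reaction energy that comes to -52.6 kcal/mol between the separate, relaxed molecules of the two sides, in electronic energy at B3LYP-D3(BJ)/def2-SVP in the gas phase.

Now the single points, one functional after another, one basis set after another. Start with M06-2X/6-31G(d). The saddle point here stands at a barrier of 7.2 kcal/mol above the separated molecules, in electronic energy at M06-2X/6-31G(d)//B3LYP-D3(BJ)/def2-SVP in the gas phase. The two ends of the path come out with a reaction energy that comes to -58.8 kcal/mol between the separate, relaxed molecules of the two sides, in electronic energy at M06-2X/6-31G(d)//B3LYP-D3(BJ)/def2-SVP in the gas phase. With B3LYP-D3(BJ)/def2-SVP as the reference, M06-2X/6-31G(d)//B3LYP-D3(BJ)/def2-SVP gives a barrier, counted from the separated molecules, that is 1.8 kcal/mol higher, in electronic energy in the gas phase.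

What does M06-2X/def2-TZVP give on the same structures? This single point yields a barrier of 11.4 kcal/mol above the separated molecules, in electronic energy at M06-2X/def2-TZVP//B3LYP-D3(BJ)/def2-SVP in the gas phase. Its figure for the whole step is a reaction energy that comes to -51.1 kcal/mol between the separate, relaxed molecules of the two sides, in electronic energy at M06-2X/def2-TZVP//B3LYP-D3(BJ)/def2-SVP in the gas phase. With B3LYP-D3(BJ)/def2-SVP as the reference, M06-2X/def2-TZVP//B3LYP-D3(BJ)/def2-SVP gives a barrier, counted from the separated molecules, that is 6.0 kcal/mol higher, in electronic energy in the gas phase.

Next comes PBE0-D3(BJ)/def2-SVP. The calculation places the saddle point at a barrier of 3.8 kcal/mol above the separated molecules, in electronic energy at PBE0-D3(BJ)/def2-SVP//B3LYP-D3(BJ)/def2-SVP in the gas phase. For the whole step, there is a reaction energy that comes to -60.3 kcal/mol between the separate, relaxed molecules of the two sides, in electronic energy at PBE0-D3(BJ)/def2-SVP//B3LYP-D3(BJ)/def2-SVP in the gas phase. With B3LYP-D3(BJ)/def2-SVP as the reference, PBE0-D3(BJ)/def2-SVP//B3LYP-D3(BJ)/def2-SVP gives a barrier, counted from the separated molecules, that is 1.6 kcal/mol lower, in electronic energy in the gas phase.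

And the remaining one, PBE0-D3(BJ)/def2-TZVP? Here the saddle point stands at a barrier of 7.3 kcal/mol above the separated molecules, in electronic energy at PBE0-D3(BJ)/def2-TZVP//B3LYP-D3(BJ)/def2-SVP in the gas phase. The two ends of the path carry a reaction energy that comes to -55.0 kcal/mol between the separate, relaxed molecules of the two sides, in electronic energy at PBE0-D3(BJ)/def2-TZVP//B3LYP-D3(BJ)/def2-SVP in the gas phase. With B3LYP-D3(BJ)/def2-SVP as the reference, PBE0-D3(BJ)/def2-TZVP//B3LYP-D3(BJ)/def2-SVP gives a barrier, counted from the separated molecules, that is 1.9 kcal/mol higher, in electronic energy in the gas phase.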